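`CC(=O)[C:1](=[CH2:7])[CH2:2][O:6][S@:4](=O)C(C)(C)C`

What does the step do when the acetyl group on C1 becomes a trifluoroacetyl group?

Let's go slowly. That group is the single change: three fluorine atoms take the places of the three hydrogens of the methyl group on the ketone, and everything else stays as drawn. The acetyl member runs as `CC(=O)[C:1](=[CH2:7])[CH2:2][O:6][S@:4](=O)C(C)(C)C>>CC(=O)[C:1]([CH2:7][S:4](=O)(C(C)(C)C)=[O:6])=[CH2:2]`, and the trifluoroacetyl member starts from `[CH2:7]=[C:1]([CH2:2][O:6][S@:4](=O)C(C)(C)C)C(=O)C(F)(F)F`. Now read the labels in the reaction. S4 bonds to C7, so C7-S4 forms, while C2-O6 breaks. C7-C1 drops to a single bond, C1-C2 rises to a double bond, and O6-S4 rises to a double bond. At the transition state the reacting atoms form a ring of five atoms: C7, C1, C2, O6 and S4. C1 bears the changed group, and C1 is bonded to both C7 and C2, the carbons of the bonds that form and break.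

Two questions are open. How high is the barrier in each member? And how far has each bond come at the transition state?

Unless something else is named, an energy here is an electronic energy at ωB97M-V/def2-TZVP on geometries from B3LYP-D3(BJ)/def2-SVP in the gas phase and a barrier is counted from the reactant at its lowest located minimum. With that in hand, from the trifluoroacetyl member to the acetyl member the barrier in electronic energy above the reactant at its lowest located minimum at ωB97M-V/def2-TZVP//B3LYP-D3(BJ)/def2-SVP in the gas phase goes up by 7.2 kcal/mol, from 22.7 kcal/mol to 29.9 kcal/mol.

Now the transition states. Charges are IAO charges and bond orders are Wiberg bond orders in the IAO basis, at B3LYP-D3(BJ)/def2-SVP. Start at C7, the carbon that takes the sulfur: how far has C7-S4 come? The share of its change in bond order that C7-S4 has made at the transition state of the acetyl member, 39%, is smaller than that at the transition state of the trifluoroacetyl member, 75%. Then the other carbon: how far has C2-O6 gone? The share of its change in bond order that C2-O6 has made at the transition state of the trifluoroacetyl member, 34%, is smaller than that at the transition state of the acetyl member, 53%. At the transition state of the trifluoroacetyl member, C7-S4 is further along than C2-O6. Along the path, the transition state is central in both members.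

Where does the step end? The reaction energy in electronic energy between the reactant and the product, each at its lowest located minimum at ωB97M-V/def2-TZVP//B3LYP-D3(BJ)/def2-SVP in the gas phase for the trifluoroacetyl member, -11.7 kcal/mol, is higher than that for the acetyl member, -13.2 kcal/mol. Turning back to the barriers, the barrier in electronic energy above the reactant at its lowest located minimum at B3LYP-D3(BJ)/def2-SVP in the gas phase for the acetyl member, 29.9 kcal/mol, is higher than that for the trifluoroacetyl member, 27.0 kcal/mol.

What charge sits on the reacting atoms? On S4, the charge on S4 at the transition state of the acetyl member, 1.41 e, is more negative than that at the transition state of the trifluoroacetyl member, 1.58 e. On O6, the charge on O6 at the transition state of the trifluoroacetyl member, -0.66 e, is more positive than that at the transition state of the acetyl member, -0.73 e. On C7, the charge on C7 at the transition state of the acetyl member, -0.24 e, is more positive than that at the transition state of the trifluoroacetyl member, -0.30 e.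

Does the charge on C7 go along with the barrier in this pair? In this pair the lower barrier in electronic energy above the reactant at its lowest located minimum at ωB97M-V/def2-TZVP//B3LYP-D3(BJ)/def2-SVP in the gas phase goes with the more negative charge on C7 at the transition state.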